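Notes to self on the oxetane closure. The forecaster could see the two drawn structures, the list of bonds that change, the level and the medium. It could see no energy, no length and no bond order from the calculation.

What the drawings alone give: `N/[CH:3]=[CH:7]\N` is an alkene with an amino group on each carbon, and `C[C:8](N)=[O:9]` is a carbonyl compound whose carbonyl carbon bears a methyl group and an amino group. To fix the names, partner A is `N/[CH:3]=[CH:7]\N`, which bears C3 and C7, and partner B is `C[C:8](N)=[O:9]`, which bears C8 and O9. The product `C[C:8]1(N)[O:9][CH:3](N)[CH:7]1N` is a ring of four atoms, one of them oxygen. Two new bonds are needed. C8-C7 forms between the carbonyl carbon and one alkene carbon. O9-C3 forms between the carbonyl oxygen and the other alkene carbon. The reacting atoms make a ring of four at the transition state.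

Now the forecast. The forecaster reasoned that a four-center closure should carry an intrinsic penalty, because the two pi systems could not overlap properly with both bonds forming at once. It reasoned that polarization should let the two bonds form at different moments. The forecaster pictured C7 pushing electron density onto C8, with O9 expected to take up negative charge and the amino group on C3 expected to stabilize positive charge there. The carbon-carbon contact should therefore be short at the saddle point, while the carbon-oxygen contact was expected to remain long. On the barrier, the forecaster argued that the amide carbon would be a reluctant electrophile, so the climb should be high. It thought that the amino groups on the alkene would keep the climb under that of an unactivated pair. On the position, the forecaster judged the transition state central, because one bond would be advanced and the other would not.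

Then the calculation, geometry to begin with. The saddle point shows C8-C7 at 1.67 Å and O9-C3 at 2.40 Å at the transition state. For reference, the finished ring has C8-C7 at 1.56 Å at the product end of the path and O9-C3 at 1.45 Å. A note on definitions: the charges are IAO charges and the bond orders are of Wiberg's kind, in the IAO basis, at B3LYP-D3(BJ)/def2-SVP. In these terms, the bond order of C8-C7 at the transition state, 0.74, is larger than that of O9-C3, 0.18. As a share of the way, C8-C7 has made 79% of its change in bond order at the transition state, and O9-C3 has made 20% of its change in bond order. For the pair, the two forming bonds have made 50% of their change in bond order on average. On the flow of charge, partner A has given up 0.54 e of charge at the transition state. The frontier orbitals point in the same direction, because the gap from the HOMO of partner A to the LUMO of partner B at B3LYP-D3(BJ)/def2-SVP, 5.8 eV, is smaller than the gap from the HOMO of partner B to the LUMO of partner A at B3LYP-D3(BJ)/def2-SVP, 8.1 eV. As for the course of the whole event, the path runs in one stage, and along the path C8-C7 changes before O9-C3.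

For the energy I need the convention: barriers are counted from the separated molecules; unless something else is named they are given in electronic energy, in the gas phase, at M06-2X/def2-TZVP//B3LYP-D3(BJ)/def2-SVP. The calculation gives a barrier of 41.8 kcal/mol in electronic energy above the separated molecules at M06-2X/def2-TZVP//B3LYP-D3(BJ)/def2-SVP in the gas phase.

Verdicts, item by item. On the carbon-carbon distance: the blind forecast of 2.05 Å for C8-C7 at the transition state came out 0.38 Å too long. On the carbon-oxygen distance: the forecast of 2.45 Å for O9-C3 came out 0.05 Å too long, which counts as a hit. On the position along the path: the blind forecast that the transition state would be central holds: the transition state is central. On the height of the climb: the blind forecast of 32.0 kcal/mol for the barrier in electronic energy above the separated molecules at M06-2X/def2-TZVP//B3LYP-D3(BJ)/def2-SVP in the gas phase came out 9.8 kcal/mol too low.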